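Faced with `C/[N:6]=[N+:4](\C)[N-:5]C.C/[CH:1]=[CH:8]\C>>C[N:6]1[N:4](C)[N:5](C)[C@@H:8](C)[C@H:1]1C`, the forecaster thought of two symmetric molecules. It reasoned that the two forming bonds should share one common length. As drawn, from left to right, this step is a 1,3-dipolar cycloaddition of an azimine to an alkene. Partner A is `C/[N:6]=[N+:4](\C)[N-:5]C`, which bears N4, N5 and N6, and partner B is `C/[CH:1]=[CH:8]\C`, which bears C1 and C8.

The structures fix the bookkeeping. In partner A the three nitrogens form a chain with N4 in the middle, and each nitrogen bears one methyl group. N4 carries the formal positive charge, N5 carries the formal negative charge, and N6 is joined to N4 by the drawn double bond. In partner B a cis double bond joins C1 and C8, and each of these carbons bears one hydrogen and one methyl group. Two bonds form: the new bonds are N6-C1 and N5-C8. The C1-C8 double bond drops to a single bond, and N6-N4 drops to a single bond as well. C1 and C8 stay bonded to each other, and N4 is bonded to neither carbon. The drawn product therefore has a saturated five-membered ring that runs N6, N4, N5, C8, C1, with all three nitrogens neutral and every methyl group still in place.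

The forecaster reasoned that a reactive dipole should start bonding to a simple alkene at an early stage of distortion. The transition state should therefore be early. Both forming bonds would still be long at that point, and they would have their product length yet to reach. Methyl groups on both partners should push the barrier up somewhat, while the reactive, bent dipole should pull it down.

The saddle point in the calculation is the exo one, and its reacting atoms form a ring of five atoms. How long are the two forming bonds there? The optimised structure has N6-C1 at 2.15 Å at the transition state. The forecast of 2.22 Å for N6-C1 was 0.07 Å too long, which counts as a hit. The second new contact appears as N5-C8 at 2.15 Å. The forecast of 2.22 Å for N5-C8 was 0.07 Å too long, which counts as a hit. The path ends with N6-C1 at 1.47 Å at the product end of the path and N5-C8 at 1.47 Å.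

Bonding comes next: bond orders are Wiberg bond orders in the IAO basis and charges are IAO charges, at B3LYP-D3(BJ)/def2-SVP. The saddle point carries a bond order of 0.36 for N6-C1 at the transition state and a bond order of 0.36 for N5-C8. Within the two partners it has a bond order of 1.28 for N6-N4, a bond order of 1.28 for N4-N5 and a bond order of 1.48 for C1-C8. N6-C1 has covered 37% of the way to its product bond order, and N5-C8 has covered 37% of the way to its product bond order. Along the path the bonds change in one stage, and along the path N6-C1 and N5-C8 change together. The two forming bonds show a synchronicity of 1.00 at the transition state. Where does this place the saddle point on the path? The blind forecast that the transition state would be early holds: this is an early transition state.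

What happens to the charges on the reacting atoms? At N6 the calculation sets -0.29 e on N6 at the reactant end of the path beside -0.23 e on N6 at the transition state. At C1 the corresponding pair is -0.14 e on C1 at the reactant end of the path and -0.11 e on C1 at the transition state. How much charge has crossed between the molecules? The two partners bear a net charge of -0.01 e on partner A at the transition state and a net charge of 0.01 e on partner B at the transition state.

What follows is electronic energy at B3LYP-D3(BJ)/def2-TZVP on geometries from B3LYP-D3(BJ)/def2-SVP in the gas phase wherever nothing else is named, with each barrier counted from the complex of the two partners. How do the frontier orbitals of the two molecules line up? Partner A has the HOMO of partner A at -5.3 eV at B3LYP-D3(BJ)/def2-SVP and the LUMO of partner A at -0.7 eV at B3LYP-D3(BJ)/def2-SVP. Partner B has the HOMO of partner B at -6.6 eV at B3LYP-D3(BJ)/def2-SVP and the LUMO of partner B at 0.7 eV at B3LYP-D3(BJ)/def2-SVP. The gap from the HOMO of partner A to the LUMO of partner B at B3LYP-D3(BJ)/def2-SVP, 6.0 eV, and the gap from the HOMO of partner B to the LUMO of partner A at B3LYP-D3(BJ)/def2-SVP, 5.8 eV, are about the same.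

Each molecule must change shape to reach the saddle point. The electronic distortion energy of partner B at B3LYP-D3(BJ)/def2-SVP in the gas phase, 9.3 kcal/mol, is smaller than that of partner A, 24.3 kcal/mol. Set against that distortion stands an electronic interaction energy of -13.5 kcal/mol between the two distorted partners at the transition state at B3LYP-D3(BJ)/def2-SVP in the gas phase. What separates the two ends of the path in energy? The step comes with a reaction energy of -24.4 kcal/mol in electronic energy between the minima at the two ends of the path at B3LYP-D3(BJ)/def2-TZVP//B3LYP-D3(BJ)/def2-SVP in the gas phase. How high is the saddle point? With the saddle point and the minima on both sides kept as optimised at B3LYP-D3(BJ)/def2-SVP, the barrier in electronic energy above the complex of the two partners in the gas phase comes to 12.2 kcal/mol at B3LYP-D3(BJ)/def2-SVP, 14.6 kcal/mol at B3LYP/6-31G(d), 15.1 kcal/mol at ωB97M-V/def2-TZVP, 15.8 kcal/mol at ωB97X-D/6-311+G(d,p) and 14.7 kcal/mol at B3LYP-D3(BJ)/def2-TZVP. The blind forecast of 16.0 kcal/mol for the barrier in electronic energy above the complex of the two partners at B3LYP-D3(BJ)/def2-TZVP//B3LYP-D3(BJ)/def2-SVP in the gas phase was 1.3 kcal/mol too high, which counts as a hit. This step's reaction energy is better taken from ωB97M-V/def2-TZVP, which on the same geometries gives -36.8 kcal/mol.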